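The forecaster thought at once of an amino group hopping from one corner of a three-membered ring to its neighbour as the ring opens. The forecaster reasoned that the nitrogen lone pair would have to reach for the hydroxyl-bearing carbon while the methylene carbon gives its electron pair to a new double bond. Several bonds would have to change in one event, so the forecaster expected a tightly constrained saddle point. The forecaster argued that the vinyl group should soak up electron deficiency on the carbon that gives up nitrogen. It reasoned that the hydroxyl lone pair should steady any positive character on the carbon that receives nitrogen. Even with both helpers, the forecaster expected a demanding reorganisation of geometry and therefore a costly climb. The forecaster pictured the nitrogen sitting roughly between its old and its new carbon, with the forming bond expected to be the tighter of the two. From that balance the forecaster concluded that the transition state would be central.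

Now the structures themselves. The reactant is `C=C[C:1]1([NH2:2])[CH2:8][CH:4]1O`, a cyclopropane made of C1, C8 and C4. C1 bears the vinyl group and the amino nitrogen N2, C4 bears the hydroxyl group, and C8 is a plain methylene. The product is `C=C[C:1](=[CH2:8])[CH:4](O)[NH2:2]`, an open chain. Between the two drawings C4-N2 forms, C4-C8 breaks and C1-N2 breaks, while C1-C8 rises to a double bond. The reacting atoms C1, N2, C4 and C8 make up a ring of four atoms at the saddle point.

What does that saddle point look like? The calculation gives lengths of 2.12 Å for C4-N2 and 2.36 Å for C4-C8 and 1.75 Å for C1-N2 at the transition state. A word on terms for what comes next: by bond order is meant the Wiberg bond order in the IAO basis, by charge the IAO charge, at B3LYP-D3(BJ)/def2-SVP on the data set's geometries. For the two bonds to nitrogen the calculation gives a C4-N2 bond order of 0.37 at the transition state and a C1-N2 bond order of 0.56. For the ring bond that opens it gives a C4-C8 bond order of 0.17, and for the bond beside it a C1-C8 bond order of 1.29. On how far each has come: C4-N2 stands at 37% of its change in bond order, and C1-N2 stands at 46% of its change in bond order. For the carbon-carbon bond, C4-C8 stands at 83% of its change in bond order. As an overall figure, the three forming and breaking bonds have made 55% of their change in bond order on average. The calculation also puts 0.22 e on C4 and -0.53 e on C8.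

With the geometry in hand, the question is how high the climb is. On conventions: the level is B3LYP-D3/TZVP in the gas phase and the energies are given in electronic energy, unless something else is named; a barrier is counted from the reactant as the data set optimised it on its own. The saddle point and the energies, at B3LYP-D3/TZVP, come from the RGD1 data set, which assigned the saddle point to this reaction with a trained classifier and reports no path followed from it at a DFT level; ours, on the data set's geometries, are the bond orders and charges, at B3LYP-D3(BJ)/def2-SVP. For the forward direction the calculation gives a barrier in electronic energy at B3LYP-D3/TZVP in the gas phase (above the reactant as the data set optimised it on its own) that comes to 65.4 kcal/mol. Between the two sides it gives a -16.4 kcal/mol reaction energy in electronic energy at B3LYP-D3/TZVP in the gas phase (between the molecules of the two sides, each as the data set optimised it on its own). The way back has a reverse barrier in electronic energy at B3LYP-D3/TZVP in the gas phase (above the product as the data set optimised it on its own) that comes to 81.8 kcal/mol.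

That leaves the verdicts, item by item. On the barrier: the blind forecast of 57.0 kcal/mol for the barrier in electronic energy at B3LYP-D3/TZVP in the gas phase (above the reactant as the data set optimised it on its own) lies 8.4 kcal/mol under the calculated value. On the forming bond to nitrogen: the blind forecast of 1.95 Å for C4-N2 at the transition state is 0.17 Å shorter than the calculated value. On the breaking bond to nitrogen: the forecast of 2.05 Å for C1-N2 is 0.30 Å longer than the calculated value. On the position of the saddle point: the blind forecast that the transition state would be central holds: the transition state is central.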